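Student: How close does a forecast made from the drawn structures alone come to the calculated transition state of this step?

Tutor: Let us begin with what the forecaster could see: the structures and the bonds that change, and no number from the calculation. Here is the step as drawn: `C1C[N+:6]([O-:5])=[CH:3]C1.c1coc([C:7]#[CH:8])n1>>c1coc([C:7]2=[CH:8][O:5][N:6]3CCC[C@@H:3]32)n1`.

As drawn, from left to right, this step is a 1,3-dipolar cycloaddition of a nitrone to an alkyne.

Partner A is `[O-:5][N+:6]1=[CH:3]CCC1`, which bears C3, O5 and N6, and partner B is `[CH:8]#[C:7]c1ncco1`, which bears C7 and C8.

Read the drawing slowly. Partner A is a five-membered ring in which C3 is double-bonded to N6. N6 carries a formal plus charge, and O5 on N6 carries a formal minus charge. Partner B ends in the triple bond C7-C8, with the oxazole ring on C7 and the terminal hydrogen on C8. Two bonds form, C3-C7 and O5-C8. C3-N6 drops to a single bond and C7-C8 drops to a double bond. The product holds a new five-membered ring, closed through C3, C7, C8, O5 and N6, and fused to the old ring along C3-N6.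

Now follow the forecaster's thinking. The forecaster reasoned that the oxazole ring conjugates with the triple bond and leaves the alkyne short of electrons. It reasoned that the main orbital interaction should run from the filled orbital of the nitrone into the empty orbital of the alkyne. That interaction was expected to be largest at C8, and the forecaster mistook C3 for the nucleophilic end, which in a nitrone is the oxygen, so it reasoned that C3 should prefer C8 over C7. The forecaster concluded that joining C3 to C7 would be the less favoured orientation and would raise the barrier. On the lengths, the forecaster expected C3-C7 to be the more developed forming bond because it again mistook the carbon of the nitrone for the better nucleophilic end, which is really the oxygen. The forecaster assumed that O5-C8 would stay noticeably longer because oxygen should be the more electronegative and later-bonding end. The forecaster pictured both forming bonds still distant from their final lengths and the alkyne only slightly bent, and it concluded that the transition state would be early.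

Now we can open the calculation. The path has a single stage, and its saddle point carries a single imaginary frequency of 357i cm-1.

Let us take the energies next. Unless something else is named, an energy here is an electronic energy at ωB97M-V/def2-TZVP on geometries from B3LYP-D3(BJ)/def2-SVP in the gas phase and a barrier is counted from the complex of the two partners. Level after level on the same structures (the saddle point and the minima on both sides, from B3LYP-D3(BJ)/def2-SVP), the barrier in electronic energy above the complex of the two partners in the gas phase reads 12.4 kcal/mol at B3LYP-D3(BJ)/def2-SVP, 16.2 kcal/mol at M06-2X/def2-TZVP, 16.4 kcal/mol at ωB97X-D/6-311+G(d,p), 17.0 kcal/mol at ωB97X-D/def2-TZVP and 15.1 kcal/mol at ωB97M-V/def2-TZVP. The blind forecast of 18.5 kcal/mol for the barrier in electronic energy above the complex of the two partners at ωB97M-V/def2-TZVP//B3LYP-D3(BJ)/def2-SVP in the gas phase proved 3.4 kcal/mol too high. Past the saddle point comes a reaction energy that comes to -48.2 kcal/mol between the minima at the two ends of the path, in electronic energy at ωB97M-V/def2-TZVP//B3LYP-D3(BJ)/def2-SVP in the gas phase.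

You may ask what the climb is made of. Each partner pays for its distortion: the electronic distortion energy of partner A at B3LYP-D3(BJ)/def2-SVP in the gas phase, 10.2 kcal/mol, is smaller than that of partner B, 12.4 kcal/mol. Against that stands an electronic interaction energy of -21.2 kcal/mol between the two distorted partners at the transition state at B3LYP-D3(BJ)/def2-SVP in the gas phase. The frontier orbitals come next: the gap from the HOMO of partner A to the LUMO of partner B at B3LYP-D3(BJ)/def2-SVP, 4.5 eV, is smaller than the gap from the HOMO of partner B to the LUMO of partner A at B3LYP-D3(BJ)/def2-SVP, 6.4 eV.

Now look at the geometry of the saddle point, one contact at a time. The optimised structure has C3-C7 measuring 2.35 Å at the transition state. The forecast of 2.20 Å for C3-C7 proved 0.15 Å too short, which counts as a hit. On the oxygen side, the same structure has O5-C8 measuring 1.96 Å. The forecast of 2.36 Å for O5-C8 proved 0.40 Å too long. For scale, the finished ring has C3-C7 measuring 1.51 Å at the product end of the path and O5-C8 measuring 1.35 Å.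

Lengths are one ruler, and bond orders give us another. Bond orders are Wiberg bond orders in the IAO basis and charges are IAO charges, at B3LYP-D3(BJ)/def2-SVP. The two forming bonds carry a C3-C7 bond order of 0.27 at the transition state and an O5-C8 bond order of 0.38. In the framework of the partners we find a C3-N6 bond order of 1.42, a C7-C8 bond order of 2.38 and an O5-N6 bond order of 1.21. Across the two partners, partner A has given up 0.14 e of charge at the transition state, and partner B has taken up 0.14 e of charge at the transition state.

That leaves the look of the transition state as a whole. C3-C7 stands at 27% of its change in bond order at the transition state, and O5-C8 stands at 33% of its change in bond order. On average the two forming bonds stand at 30% of their change in bond order. The blind forecast that the transition state would be early holds: the transition state is early.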